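On the ring of `C[c:6]1[n:8][n:3][cH:11][n:1][n:10]1`, C6 carries a methyl group and C11 carries a hydrogen, and each of these two carbons has ring nitrogens on both sides: N8 and N10 flank C6, while N3 and N1 flank C11. On `[CH:5]#[C:9]OC`, C9 carries the methoxy group and C5 carries a hydrogen. The step as drawn is `C[c:6]1[n:8][n:3][cH:11][n:1][n:10]1.CO[C:9]#[CH:5]>>CO[C:9]1=[CH:5][C@@H:11]2[N:3]=[N:8][C@@:6]1(C)[N:10]=[N:1]2`. As drawn, from left to right, this step is a Diels-Alder reaction of an azine with an alkyne. Two bonds form, C6-C9 and C11-C5, and N8-N3 and N10-N1 rise to double bonds. C9-C5 is drawn as a triple bond on the left and as a double bond on the right.

From the structures one would expect the four ring nitrogens to make the ring very electron-poor. The forecaster judged that the methoxy group should push electron density into the triple bond and make C5 the nucleophilic end. The forecaster argued that C5 should therefore reach for an electrophilic ring carbon. The forecaster thought that the methyl group should leave C11 the more accessible and more electrophilic of the two ring carbons. The forecaster concluded that C11-C5 should change before C6-C9. The forecaster expected a path in one stage with no discrete intermediate, since the second bond would have nothing to stop it closing. The forecaster pictured a central transition state, midway between the two ends. The forecaster argued that bending the alkyne should cost energy and that the match between the partners should hold the barrier down.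

Now to the path itself. The setting, unless another is named: electronic energy, B3LYP-D3(BJ)/def2-SVP, the gas phase, with a barrier measured from the complex of the two partners. The bond orders are of Wiberg's kind, in the IAO basis and the charges are IAO charges.

Where does the transition state lie? 39% of the stretch of the path in which the bonds change lies before the transition state. As for its position by bond order, the blind forecast that the transition state would be central does not hold: the two forming bonds have made 29% of their change in bond order at the transition state, on average: by that measure (under 40% early, over 60% late) it is early; where it lies on the way, in per cent of the stretch, is another measure. Its height comes out as a barrier of 23.2 kcal/mol in electronic energy above the complex of the two partners at ωB97M-V/def2-TZVP//B3LYP-D3(BJ)/def2-SVP in the gas phase. The path itself shows a barrier of 21.4 kcal/mol in electronic energy above the complex of the two partners at B3LYP-D3(BJ)/def2-SVP in the gas phase. The blind forecast of 18.0 kcal/mol for the barrier in electronic energy above the complex of the two partners at B3LYP-D3(BJ)/def2-SVP in the gas phase was 3.4 kcal/mol too low.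

The atoms to watch next are C6, C9, C11 and C5, the four that close the new ring. 51% into the stretch of the path in which the bonds change, the electronic energy at B3LYP-D3(BJ)/def2-SVP in the gas phase stands at 18.3 kcal/mol above the complex of the two partners; C6-C9 is 2.16 Å long (bond order 0.41), C11-C5 is 1.99 Å long (0.53).

Do C6-C9 and C11-C5 change together or one after the other? C6-C9 has made half of its change by 58% of the stretch of the path in which the bonds change; C11-C5 has made half of its change by 51% of that stretch. The blind forecast that C11-C5 would change before C6-C9 along the path has the numbers leaning its way: they put C11-C5 ahead, though not by enough on every measure for a firm call.

C6-C9 and C11-C5 are the two bonds to read once more. 98% into the stretch of the path in which the bonds change, the electronic energy at B3LYP-D3(BJ)/def2-SVP in the gas phase stands at 30.4 kcal/mol below the complex of the two partners; C6-C9 is 1.62 Å long (bond order 0.92), C11-C5 is 1.55 Å long (0.99). At 98% of that stretch the path is not yet at its end: the energy there lies 10.1 kcal/mol above the minimum at the product end of the path. The calculation gives a reaction energy of -40.5 kcal/mol in electronic energy between the minima at the two ends of the path at B3LYP-D3(BJ)/def2-SVP in the gas phase.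

How many stages does the path have? The blind forecast that the path would run in one stage holds: the path has a single stage.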